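Question: from the drawn structures alone, how high is the barrier of `N[CH:3]=[O:5].C[C:4](=[CH2:2])[CH3:9]>>C[C:4]#[CH:2].N[CH:3]([OH:5])[CH3:9]`, how long are the two carbon-carbon contacts of the migrating methyl group at the saddle point, and where between reactants and products does that saddle point lie?

The forecaster could see the two reactants, `N[CH:3]=[O:5]` and `[CH2:2]=[C:4](C)[CH3:9]`, the two products, `[CH:2]#[C:4]C` and `[CH3:9][CH:3](N)[OH:5]`, and which bonds change. It could see no energy, no distance and no bond order. What the drawing gives is this. C3-C9 forms and C9-C4 breaks, so the methyl carbon C9 is bonded to C4 in the reactant and to C3 in the product. O5-H2 forms and H2-C2 breaks, so the hydrogen sits on C2 in the reactant and on O5 in the product. The reacting atoms C3, O5, H2, C2, C4 and C9 make up a ring of six atoms.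

The forecaster reasoned that a methyl group handed between two carbons has no lone pair and no charge to support the bridging arrangement. It pictured C9 with two long partial bonds, and it thought these would be roughly symmetric because both neighbours are carbon. The forecaster argued that the vinylic hydrogen would be tightly bound to its carbon, and that the alkene carbons would have to rehybridise toward a linear arrangement. It judged the products to be considerably less stable than the reactants, since an alkene would become an alkyne and amide conjugation would be given up. The forecaster concluded that the transition state should therefore be late, with the forming carbon-carbon contact expected to be fairly short and the breaking one expected to be stretched past its midpoint. It expected a barrier beyond thermal reach.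

Now the geometry of the calculation. The saddle point shows C3-C9 at 2.14 Å and O5-H2 at 1.17 Å and C9-C4 at 2.32 Å and H2-C2 at 1.40 Å at the transition state. For the electronic side of the picture, by bond order is meant the Wiberg bond order in the IAO basis, by charge the IAO charge, at B3LYP-D3(BJ)/def2-SVP on the data set's geometries. Around the methyl carbon the calculation gives a bond order of 0.46 for C3-C9 at the transition state and a bond order of 0.34 for C9-C4. On the shares of change of these two bonds: C3-C9 has made 46% of its change in bond order, and C9-C4 has made 67% of its change in bond order. On the pair as a whole: at the transition state, C3-C9 is less advanced than C9-C4. On the hydrogen transfer: H2-C2 and O5-H2 are about equally far along at the transition state. The carbon-carbon bond of the alkene and the carbonyl bond appear with a bond order of 2.34 for C4-C2 at the transition state and a bond order of 1.28 for C3-O5. Over the ring, the four forming and breaking bonds have made 57% of their change in bond order on average, and the calculation gives a synchronicity of 0.93 at the transition state.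

The energies need their convention: energies are given in electronic energy at B3LYP-D3/TZVP in the gas phase, unless something else is named, and a barrier is counted from the separate reactants, each as the data set optimised it on its own. The RGD1 data set reports no path followed from this saddle point at a DFT level; it assigned the saddle point to this reaction with a trained classifier; the energies, at B3LYP-D3/TZVP, are the set's own, and the bond orders and charges are ours, at B3LYP-D3(BJ)/def2-SVP on the set's geometries. The calculation gives a 114.0 kcal/mol barrier in electronic energy at B3LYP-D3/TZVP in the gas phase (above the separate reactants, each as the data set optimised it on its own). Between the two sides it gives a reaction energy of 40.2 kcal/mol in electronic energy at B3LYP-D3/TZVP in the gas phase (between the molecules of the two sides, each as the data set optimised it on its own). For the back reaction it gives a 73.8 kcal/mol reverse barrier in electronic energy at B3LYP-D3/TZVP in the gas phase (above the separate products, each as the data set optimised it on its own).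

The verdicts, item by item. On the barrier: the blind forecast of 86.0 kcal/mol for the barrier in electronic energy at B3LYP-D3/TZVP in the gas phase (above the separate reactants, each as the data set optimised it on its own) came out 28.0 kcal/mol too low. On the place of the saddle point: the blind forecast that the transition state would be late does not hold: the saddle point is central. On the forming carbon-carbon contact: the blind forecast of 2.05 Å for C3-C9 at the transition state came out 0.09 Å too short, which counts as a hit. On the breaking carbon-carbon contact: the forecast of 2.15 Å for C9-C4 came out 0.17 Å too short.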